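`CC[C:3]#[N+:4][CH2-:8].CC(=O)[C:1]#[CH:6]`

The bonds to be made are C3-C6 and C8-C1, and the reaction as drawn is `CC[C:3]#[N+:4][CH2-:8].CC(=O)[C:1]#[CH:6]>>CC[C:3]1=[N:4][CH2:8][C:1](C(C)=O)=[CH:6]1`. The step drawn here, read from left to right, is a 1,3-dipolar cycloaddition of a nitrile ylide to an alkyne. The left side holds two molecules. The ylide `[CH2-:8][N+:4]#[C:3]CC` runs from C3 through N4 to C8: C3 carries an ethyl group and a triple bond to N4, N4 bears the formal positive charge, and C8 is a methylene end with the formal negative charge. The alkyne `[CH:6]#[C:1]C(C)=O` has its triple bond between C6 and C1; C6 is the terminal carbon and carries one hydrogen, while C1 carries an acetyl group. The right side holds one neutral molecule, `CC[C:3]1=[N:4][CH2:8][C:1](C(C)=O)=[CH:6]1`, with a five-membered ring of C3, N4, C8, C1 and C6. C3-C6 is a new single bond, joining the ethyl-bearing carbon to the hydrogen-bearing carbon of the alkyne. C8-C1 is a new single bond, joining the methylene carbon to the acetyl-bearing carbon. No pair of bonded atoms is parted, so no bond is gone. C6-C1 is a double bond in the ring, C3 and N4 share a double bond, and the formal charges on N4 and C8 are absent. A reaction energy is the difference between the separate, relaxed molecules of the two sides; electronic energies in the gas phase are used throughout; the geometries come from B3LYP-D3(BJ)/def2-SVP and stay the same at both levels. For this step the calculation gives a reaction energy of -96.8 kcal/mol at M06-2X/def2-TZVP and of -101.1 kcal/mol at ωB97M-V/def2-TZVP; the shift is -4.3 kcal/mol. Over 296 counted steps of this class, shifts run from -5.7 kcal/mol to -4.2 kcal/mol in eight cases of ten, with a median of -4.8 kcal/mol; among those counted, this step lies inside that span. On a further step of the class, the reaction energy at ωB97M-V/def2-TZVP is estimated as the one at M06-2X/def2-TZVP less 4.8 kcal/mol, usually to within 0.9 kcal/mol, that span's farthest reach from its median; the margin tells how well the one level can stand in for the other in this class, not how accurate either is. This step by the rule: -96.8 kcal/mol less 4.8 kcal/mol comes to -101.6 kcal/mol; the value computed at ωB97M-V/def2-TZVP is -101.1 kcal/mol, a gap of 0.5 kcal/mol, inside the margin.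

How often such an estimate holds was counted on some computed cases of the class; for further cases it may hold less often.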